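Groups first, straight off the drawing: `C[C:9](=O)[O:8]/[C:4](C)=[CH:7]\[C:1](CC#N)=[O:6]>>C[C:9](=O)[O:6]/[C:1](CC#N)=[CH:7]\[C:4](C)=[O:8]`. On the left, C9 is the carbonyl carbon of an acetyl group, attached through O8 to C4. C4 is an alkene carbon that bears a methyl group and is double-bonded to C7, a carbon with one hydrogen. C7 is joined to C1, a ketone carbon whose carbonyl oxygen is O6 and whose other substituent is a cyanomethyl group, a methylene carrying the cyano group. My shorthand for the reactant: an ester at O8 and a ketone at O6, linked by the chain C4, C7, C1, with the acetyl group on the O8 end.

The change: the acetyl group passes from one oxygen to the other, as O6-C9 forms and O8-C9 breaks. C1-C7 rises to a double bond and C7-C4 drops to a single bond. C4-O8 rises to a double bond and O6-C1 drops to a single bond. The product is an isomer of the reactant: O6 is now the ester oxygen, carrying the acetyl group on alkene carbon C1, and C4 is now a ketone carbon with O8 as its carbonyl oxygen.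

38 reactions that we have computed ourselves make up a card (a summary in numbers, counted over reactions of one class) of this reaction's class: each is, as drawn, a 1,5-shift of an acyl group between the two oxygens of an enol ester of a 1,3-dicarbonyl compound; they all start from an enol formate, acetate or other ester formed at the acetyl group of a 1,3-diketone, or an enol acetate formed at the formyl group of a 3-oxoaldehyde; they have 9 to 13 non-hydrogen atoms in all. The setting: electronic energy, ωB97M-V/def2-TZVP//B3LYP-D3(BJ)/def2-SVP, the gas phase; a barrier is measured from the minimum at the reactant end of the path. With 14.3 kcal/mol as their median, eight of ten of the card's barriers fall between 11.6 kcal/mol and 15.7 kcal/mol. For a member left out, the estimate by the others' median lies 1.5 kcal/mol from its calculated barrier on the mean; it comes within two kcal/mol for 71% of the members. Estimated from the other members alone, this reaction's barrier is 14.3 kcal/mol. This reaction's barrier from the calculation itself is 14.7 kcal/mol. This barrier lies inside the span in which eight of ten of the card's barriers lie. 0.4 kcal/mol too low: so the estimate came out, a miss smaller than the card's mean error of 1.5 kcal/mol. At the saddle point, O6-C9: between 1.67 Å and 1.77 Å in eight of ten of the card's reactions, 1.74 Å by the card's estimate, 1.76 Å in the calculation; O8-C9: between 1.67 Å and 1.78 Å in eight of ten of the card's reactions, 1.74 Å by the card's estimate, 1.78 Å in the calculation.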